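`CC(=O)[C@@]1(C)C[C@H:6]2[C:3](=O)[O:2][C@@H:8]1[CH:5]=[CH:4]2`

The reactant is a bicycle whose bridgehead carbons, C6 and C8, are linked by three bridges of two atoms each. Any two bridges, with the bridgeheads, make a six-membered ring. One bridge is a lactone unit: C3 bears a carbonyl oxygen and is bonded to C6 and to the ring oxygen O2, and O2 is bonded to C8. Another bridge is the double bond between C4 and C5, with C4 attached to C6 and C5 attached to C8. The third bridge joins a methylene group on C6 to a quaternary carbon on C8, and that quaternary carbon bears a methyl group and an acetyl group. The reaction as drawn is `CC(=O)[C@@]1(C)C[C@H:6]2[C:3](=O)[O:2][C@@H:8]1[CH:5]=[CH:4]2>>O=[C:3]=[O:2].CC(=O)[C@@]1(C)C[CH:6]=[CH:4][CH:5]=[CH:8]1`.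

The step drawn here, read from left to right, is a retro-Diels-Alder loss of carbon dioxide from the bicyclic adduct of a 2-pyrone and an alkene.

The drawing requires that C6-C3 and C8-O2 break, so C3, O2 and the carbonyl oxygen leave as carbon dioxide, in which O2-C3 rises to a double bond. In the carbocycle, C6-C4 and C5-C8 each rise to a double bond, and C4-C5 drops to a single bond. The six-membered ring of the product holds two double bonds and still bears the acetyl and methyl groups on its quaternary carbon.

Charges are IAO charges and bond orders are Wiberg bond orders in the IAO basis. What follows is electronic energy at B3LYP-D3(BJ)/def2-SVP in the gas phase, with each barrier counted from the minimum at the reactant end of the path, wherever nothing else is named. The bonds to watch along the path are C8-O2 and C6-C3. 24% of the way along the stretch of the path in which the bonds change, the electronic energy at B3LYP-D3(BJ)/def2-SVP in the gas phase lies 22.3 kcal/mol above the minimum at the reactant end of the path; C6-C3 measures 1.56 Å (bond order 0.88), C8-O2 measures 1.91 Å (0.62).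

Where does the transition state lie on this stretch? The transition state comes at 52% of the stretch of the path in which the bonds change. How high does it stand? The calculation finds a barrier of 31.2 kcal/mol in electronic energy above the minimum at the reactant end of the path at B3LYP-D3(BJ)/def2-SVP in the gas phase, set beside a barrier of 38.4 kcal/mol in electronic energy above the minimum at the reactant end of the path at ωB97M-V/def2-TZVP//B3LYP-D3(BJ)/def2-SVP in the gas phase. Is the transition state early, central or late? Early or late is judged here by the bond orders: on average the two breaking bonds have come 53% of their way at the transition state (early under 40%, late over 60%), which makes it central; the place on the way, in per cent of the stretch, is a second measure. Which of the two breaking bonds has come further at that saddle point? C8-O2 is further along than C6-C3 at the transition state.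

Do the two bonds change together or one after the other? Along the path C6-C3 lags behind C8-O2. In terms of the midpoint of each bond, C8-O2 is half changed at 38% of the stretch of the path in which the bonds change, and C6-C3 is half changed at 61% of that stretch. Along the path the bonds change in one stage.

Beyond the saddle point, attention returns to C6-C3 and C8-O2. 100% of the way along the stretch of the path in which the bonds change, the electronic energy at B3LYP-D3(BJ)/def2-SVP in the gas phase lies 10.0 kcal/mol above the minimum at the reactant end of the path; C6-C3 measures 2.39 Å (bond order 0.08), C8-O2 measures 2.51 Å (0.02). The path goes on beyond the point at 100% of that stretch: the energy there is still 20.5 kcal/mol above the minimum at the product end of the path. The calculation gives the whole step a reaction energy that comes to -10.5 kcal/mol in electronic energy between the minima at the two ends of the path at B3LYP-D3(BJ)/def2-SVP in the gas phase.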